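Look at `CO[C@@H:9]([O:4][CH:7]=[CH2:6])[CH:5]=[CH2:2]` with me and read off what sits where. C9 carries three things besides its hydrogen: a methoxy group, the oxygen O4, and the vinyl carbon C5, which is double bonded to C2. O4 in turn carries a vinyl group, C7 double bonded to C6. Which bonds must change to reach `CO/[CH:9]=[CH:5]/[CH2:2][CH2:6][CH:7]=[O:4]`? C6-C2 forms and O4-C9 breaks. C7-O4 rises to a double bond, and so does C9-C5. C6-C7 drops to a single bond, and so does C5-C2. Count the reacting atoms and you find a ring of six in the transition state, here in the boat shape.

What would you guess without a computer? The forecaster reasoned that the methoxy group should help O4-C9 to break by stabilising positive character building at C9. It expected the boat shape to cost a penalty against the chair, so the guess should end above the unsubstituted chair case. For the reaction energy, the forecaster expected a step made downhill by the new carbonyl group, and it thought that the methoxy group would deepen this by stabilising the developing double bond at C9.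

Now you need a convention: barriers are counted from the reactant at its lowest located minimum; unless something else is named they are given in electronic energy, in the gas phase, at ωB97M-V/def2-TZVP//B3LYP-D3(BJ)/def2-SVP. At this level the calculation gives a 33.7 kcal/mol barrier. On the barrier: the forecast of 30.0 kcal/mol for the barrier came out 3.7 kcal/mol too low. On the reaction energy: the blind forecast of -19.0 kcal/mol for the reaction energy between the separate, relaxed molecules of the two sides at ωB97M-V/def2-TZVP came out 2.9 kcal/mol too low.

Is that barrier the only number you may quote for this saddle point? Molecules vibrate even at absolute zero, and this zero-point energy differs between minimum and saddle point. At this level, going from electronic energy to electronic energy with zero-point energy lowers the barrier by 1.7 kcal/mol. Enthalpy adds the thermal energy of motion at a finite temperature. With it the calculation gives a 31.9 kcal/mol barrier in enthalpy above the reactant at its lowest located minimum at ωB97M-V/def2-TZVP//B3LYP-D3(BJ)/def2-SVP in the gas phase. Free energy brings in the entropy as well, with every vibration treated as a harmonic oscillator. That gives a 32.5 kcal/mol barrier in free energy (harmonic, 1 atm) above the reactant at its lowest located minimum at ωB97M-V/def2-TZVP//B3LYP-D3(BJ)/def2-SVP in the gas phase.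

From where do you count? Another starting point is the minimum where the path itself ends, and from it the calculation gives a 32.5 kcal/mol barrier in electronic energy above the minimum at the reactant end of the path at ωB97M-V/def2-TZVP//B3LYP-D3(BJ)/def2-SVP in the gas phase.

Which level do you quote? For the same structure, on this one geometry the barrier in electronic energy above the reactant at its lowest located minimum comes to 26.8 kcal/mol at B3LYP-D3(BJ)/def2-SVP, 38.0 kcal/mol at M06-2X/def2-SVP, 28.2 kcal/mol at PBE0-D3(BJ)/def2-TZVP, 34.6 kcal/mol at ωB97X-D/def2-SVP and 33.7 kcal/mol at ωB97M-V/def2-TZVP.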